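`Cl[C:4]#[N+:1][O-:6].O=C1CCC[CH:8]=[C:3]1Cl`

Student: If a paper quotes a barrier for this cycloaddition, how high is that barrier at each of the levels that were tried?

Tutor: Start with the ring of atoms in which the bonds change. At the saddle point the reacting atoms form a ring of five atoms: C4, N1 and O6 from one molecule, C8 and C3 from the other. The whole step is `Cl[C:4]#[N+:1][O-:6].O=C1CCC[CH:8]=[C:3]1Cl>>O=C1CCC[C@@H:8]2[O:6][N:1]=[C:4](Cl)[C@:3]12Cl`. The three-atom partner is `Cl[C:4]#[N+:1][O-:6]`, a chain with chlorine on C4, a formal positive charge on N1 and a formal negative charge on O6. The two-atom partner is `O=C1CCC[CH:8]=[C:3]1Cl`, a six-membered ring ketone in which C3 carries a chlorine and sits next to the carbonyl carbon, while C8 carries a hydrogen.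

Two bonds form. C4-C3 is a new bond between the two chlorine-bearing carbons, and O6-C8 is a new bond from the oxide oxygen to the ring carbon with the hydrogen. C4-N1 drops to a double bond, and C3-C8 drops to a single bond. The product `O=C1CCC[C@@H:8]2[O:6][N:1]=[C:4](Cl)[C@:3]12Cl` holds a new five-membered ring joined to the six-membered one along C3 and C8.

The saddle point and the minima on both sides were optimised once, at B3LYP-D3(BJ)/def2-SVP; each of the other levels is a single point on those structures. What does each level make of the climb? And what of the energy between the two sides?

One convention before any energy: unless something else is named, an energy here is an electronic energy at B3LYP-D3(BJ)/def2-SVP in the gas phase, and a barrier is counted from the separated molecules.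

As for the climb, with the saddle point and the minima on both sides kept as optimised at B3LYP-D3(BJ)/def2-SVP, the barrier in electronic energy above the separated molecules in the gas phase comes to 3.3 kcal/mol at B3LYP-D3(BJ)/def2-SVP, 7.3 kcal/mol at M06-2X/6-311+G(d,p), 11.5 kcal/mol at M06-2X/def2-TZVP and 7.8 kcal/mol at ωB97M-V/def2-TZVP.

Now the energy between the two sides. The geometry's own level yields a reaction energy in electronic energy between the separate, relaxed molecules of the two sides at B3LYP-D3(BJ)/def2-SVP in the gas phase that comes to -46.9 kcal/mol. Next stands a reaction energy in electronic energy between the separate, relaxed molecules of the two sides at M06-2X/6-311+G(d,p)//B3LYP-D3(BJ)/def2-SVP in the gas phase that comes to -54.4 kcal/mol. With the other basis set there is a reaction energy in electronic energy between the separate, relaxed molecules of the two sides at M06-2X/def2-TZVP//B3LYP-D3(BJ)/def2-SVP in the gas phase that comes to -48.9 kcal/mol. The remaining level has a reaction energy in electronic energy between the separate, relaxed molecules of the two sides at ωB97M-V/def2-TZVP//B3LYP-D3(BJ)/def2-SVP in the gas phase that comes to -54.0 kcal/mol.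

Then the shifts of the barrier, in the same order of levels. Set against B3LYP-D3(BJ)/def2-SVP, M06-2X/6-311+G(d,p)//B3LYP-D3(BJ)/def2-SVP raises the barrier, counted from the separated molecules, by 4.0 kcal/mol, both in electronic energy in the gas phase. Set against B3LYP-D3(BJ)/def2-SVP, M06-2X/def2-TZVP//B3LYP-D3(BJ)/def2-SVP raises the barrier, counted from the separated molecules, by 8.2 kcal/mol, both in electronic energy in the gas phase. Set against B3LYP-D3(BJ)/def2-SVP, ωB97M-V/def2-TZVP//B3LYP-D3(BJ)/def2-SVP raises the barrier, counted from the separated molecules, by 4.5 kcal/mol, both in electronic energy in the gas phase.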